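You asked: which number is "the barrier" of this step, when one saddle point can be quoted in several ways?

Start with what is drawn in `C[C@H:9](C=O)[CH2:7][N+:6](C)(C)[O-:8]>>C[C:9](C=O)=[CH2:7].C[N:6](C)[OH:8]`. In `C[C@H:9](C=O)[CH2:7][N+:6](C)(C)[O-:8]`, C9 carries H9, a methyl group and the aldehyde group, and it is bonded to the methylene carbon C7. C7 is bonded to N6, which carries two methyl groups and O8. N6 has a formal positive charge and O8 a formal negative one. O8 and H9 belong to one molecule, and the step needs no partner. H9-O8 forms, H9-C9 breaks, C7-N6 breaks, and C9-C7 rises to a double bond. That leaves `C=C(C)C=O` and `CN(C)O`. In the transition state of this path, the aldehyde's carbonyl group is s-cis to the forming C9-C7 double bond.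

From these structures the forecaster pictured one concerted cyclic move. The forecaster reasoned that H9 should be an activated hydrogen because it sits on the carbon bearing the aldehyde group. The negative charge developing on C9 should spread onto the carbonyl oxygen, and the new double bond should grow into conjugation with the carbonyl. The forecaster expected both effects to lower the barrier below that of an unactivated amine oxide. The methyl group on C9 should help as well by making the alkene more substituted. For the overall energy, the forecaster reasoned that a weak and polarized nitrogen-oxygen bond would become a normal one. It expected the products to lie above the reactant in electronic energy, and conjugation should limit that cost.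

Now to the calculation. Energies are given in electronic energy at ωB97M-V/def2-TZVP//B3LYP-D3(BJ)/def2-SVP in the gas phase, unless something else is named, and a barrier is counted from the reactant at its lowest located minimum. The calculation finds a barrier of 12.4 kcal/mol in electronic energy above the reactant at its lowest located minimum at ωB97M-V/def2-TZVP//B3LYP-D3(BJ)/def2-SVP in the gas phase. As to the climb, the blind forecast of 25.0 kcal/mol for the barrier in electronic energy above the reactant at its lowest located minimum at ωB97M-V/def2-TZVP//B3LYP-D3(BJ)/def2-SVP in the gas phase came out 12.6 kcal/mol too high. Across the whole step, the calculation arrives at a reaction energy in electronic energy between the separate, relaxed molecules of the two sides at ωB97M-V/def2-TZVP//B3LYP-D3(BJ)/def2-SVP in the gas phase that comes to 3.2 kcal/mol. The blind forecast of 6.0 kcal/mol for the reaction energy in electronic energy between the separate, relaxed molecules of the two sides at ωB97M-V/def2-TZVP//B3LYP-D3(BJ)/def2-SVP in the gas phase came out 2.8 kcal/mol too high.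

Now keep the saddle point and change the kind of energy. Zero-point energy is the vibrational energy that a molecule keeps even at absolute zero. With it included, the step has a barrier of 8.9 kcal/mol in electronic energy with zero-point energy above the reactant at its lowest located minimum at ωB97M-V/def2-TZVP//B3LYP-D3(BJ)/def2-SVP in the gas phase. Enthalpy comes next, with a barrier of 8.9 kcal/mol in enthalpy above the reactant at its lowest located minimum at ωB97M-V/def2-TZVP//B3LYP-D3(BJ)/def2-SVP in the gas phase. Free energy with harmonic modes brings a barrier of 8.9 kcal/mol in free energy (harmonic, 1 atm) above the reactant at its lowest located minimum at ωB97M-V/def2-TZVP//B3LYP-D3(BJ)/def2-SVP in the gas phase. Treating the low modes after Grimme brings a barrier of 8.7 kcal/mol in free energy (low modes after Grimme, 1 atm) above the reactant at its lowest located minimum at ωB97M-V/def2-TZVP//B3LYP-D3(BJ)/def2-SVP in the gas phase. The last change, to the standard state, yields a barrier of 8.7 kcal/mol in free energy (low modes after Grimme, 1 M) above the reactant at its lowest located minimum at ωB97M-V/def2-TZVP//B3LYP-D3(BJ)/def2-SVP in the gas phase. Going from electronic energy to free energy (low modes after Grimme, 1 M) at B3LYP-D3(BJ)/def2-SVP in the gas phase lowers the barrier, counted from the reactant at its lowest located minimum, by 3.7 kcal/mol.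

The other variable is the level, with the same geometries. With the saddle point and the minima on both sides kept as optimised at B3LYP-D3(BJ)/def2-SVP, the barrier in electronic energy above the reactant at its lowest located minimum in the gas phase comes to 8.7 kcal/mol at B3LYP-D3(BJ)/def2-SVP, 10.8 kcal/mol at B3LYP/6-31G(d), 11.6 kcal/mol at M06-2X/6-311+G(d,p), 8.6 kcal/mol at PBE0-D3(BJ)/def2-TZVP and 12.4 kcal/mol at ωB97M-V/def2-TZVP. Going from B3LYP-D3(BJ)/def2-SVP to B3LYP/6-31G(d)//B3LYP-D3(BJ)/def2-SVP, in electronic energy in the gas phase, raises the barrier, counted from the reactant at its lowest located minimum, by 2.1 kcal/mol. Likewise, going from B3LYP-D3(BJ)/def2-SVP to M06-2X/6-311+G(d,p)//B3LYP-D3(BJ)/def2-SVP, in electronic energy in the gas phase, raises the barrier, counted from the reactant at its lowest located minimum, by 3.0 kcal/mol. Finally, going from B3LYP-D3(BJ)/def2-SVP to PBE0-D3(BJ)/def2-TZVP//B3LYP-D3(BJ)/def2-SVP, in electronic energy in the gas phase, moves the barrier, counted from the reactant at its lowest located minimum, by 0.1 kcal/mol, which counts as about the same.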